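`C[C:5](=O)[O:9][N-:7][C:1](=[O:4])[CH2:6]c1cccc([N+](=O)[O-])c1`

At N7, which bond moves first, the one that goes or the one that comes?

The step as drawn: `C[C:5](=O)[O:9][N-:7][C:1](=[O:4])[CH2:6]c1cccc([N+](=O)[O-])c1>>C[C:5](=O)[O-:9].O=[N+]([O-])c1cccc([CH2:6][N:7]=[C:1]=[O:4])c1`.

As drawn, from left to right, this step is a Lossen rearrangement of an O-acyl hydroxamate anion to an isocyanate and a carboxylate ion.

I read the left side. N7 carries the negative charge. It is bonded to O9 and to C1. O9 carries the acetyl group through C5. C1 is a carbonyl carbon with O4, and it also holds C6. C6 is a methylene carbon joined to the ring with the nitro group.

Now the right side. C6 sits on N7. O9 has left with the acetyl group as the carboxylate ion. One bond forms, C6-N7. Two bonds break, C6-C1 and N7-O9. C1-N7 rises to a double bond.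

I have two questions before any energy. Does the path stop anywhere between the two ends? How long are the three bonds at the transition state?

I take the path. The path runs in one stage.

Now the geometry. The saddle point has 2.08 Å for C6-N7 and 1.79 Å for C6-C1 and 2.15 Å for N7-O9 at the transition state. For the two bonds that break, the starting values are C6-C1 at 1.54 Å at the reactant end of the path and N7-O9 at 1.45 Å. The new bond ends with C6-N7 at 1.43 Å at the product end of the path.

Next I want bond orders. By bond order is meant the Wiberg bond order in the IAO basis, by charge the IAO charge, at B3LYP-D3(BJ)/ma-def2-SVP (with p functions on hydrogen).

How far has each bond come? I begin with the bond to the oxygen. N7-O9 has made 71% of its change in bond order at the transition state. Then the two bonds at C6: C6-C1 has made 45% of its change in bond order, and C6-N7 has made 28% of its change in bond order. Now the sequence at nitrogen. Along the path N7-O9 changes before C6-N7.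

Where does that put the saddle point between the two ends? The transition state is central, and on average the three forming and breaking bonds stand at 48% of their change in bond order at the transition state.

On the side of the new isocyanate, the transition state has C1-N7 with a bond order of 1.75 and C1-O4 with a bond order of 1.63.

Where does the negative charge go? I read a charge of -0.40 e on N7 at the reactant end of the path, then a charge of -0.30 e on N7 at the transition state. For the oxygen I read a charge of -0.28 e on O9 at the reactant end of the path, then a charge of -0.59 e on O9 at the transition state.

Now the energy. The level is ωB97M-V/def2-TZVP//B3LYP-D3(BJ)/ma-def2-SVP (with p functions on hydrogen) in a conductor-like polarizable continuum model of water, the energies are given in electronic energy and a barrier is counted from the minimum at the reactant end of the path, unless something else is named; the geometries were optimised in that medium too.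

How high is the climb? The calculation gives a barrier of 30.4 kcal/mol above the minimum at the reactant end of the path, in electronic energy at ωB97M-V/def2-TZVP//B3LYP-D3(BJ)/ma-def2-SVP (with p functions on hydrogen) in a conductor-like polarizable continuum model of water.

Where does the step end? The same calculation closes it with a reaction energy of -28.8 kcal/mol between the minima at the two ends of the path, in electronic energy at ωB97M-V/def2-TZVP//B3LYP-D3(BJ)/ma-def2-SVP (with p functions on hydrogen) in a conductor-like polarizable continuum model of water.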